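`[N-:4]=[N+:7]=[O:2].C[C:3](C1CCC1)=[CH2:6]`

O2-C3 and N4-C6 are the two bonds to be made in `[N-:4]=[N+:7]=[O:2].C[C:3](C1CCC1)=[CH2:6]>>C[C@@:3]1(C2CCC2)[O:2][N:7]=[N:4][CH2:6]1`, and no bond has to be broken outright. The step drawn here, read from left to right, is a 1,3-dipolar cycloaddition of nitrous oxide to an alkene.

What are the two molecules on the left? Nitrous oxide is a chain of three atoms with N7 in the middle, double-bonded to both N4 and O2. N7 bears a positive formal charge and N4 a negative one. The alkene has its double bond between C3 and C6. C6 is a methylene end with two hydrogens, and C3 carries a methyl group and a cyclobutyl group, a ring of four carbons.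

What stands on the right? A single molecule with no formal charges, built on a five-membered ring of O2, N7, N4, C6 and C3. Oxygen is joined to the carbon with the two substituents, and the terminal nitrogen to the methylene carbon. N4 and N7 share the one double bond of the ring. C3 now has four different neighbours and is a stereocentre, drawn as one enantiomer.

What becomes of the other double bonds? O2-N7 drops to a single bond, and C3-C6 drops to a single bond.

Each reaction energy is taken between the separate, relaxed molecules of the two sides; electronic energies in the gas phase are used throughout; one set of geometries, optimised at B3LYP-D3(BJ)/def2-SVP, serves both levels. From M06-2X/def2-TZVP to ωB97M-V/def2-TZVP this step's reaction energy goes from -12.9 kcal/mol to -15.2 kcal/mol, a shift of -2.3 kcal/mol. In this class, with 284 steps counted, the same change of level shifts the reaction energy by -2.3 kcal/mol in the median, by -2.9 kcal/mol to -1.8 kcal/mol in eight of ten; this step is among those counted and lies inside that span. Given a further step of the class, the class's rule gives that step's reaction energy at ωB97M-V/def2-TZVP as the one at M06-2X/def2-TZVP less 2.3 kcal/mol, with a margin of 0.6 kcal/mol, as far as that span reaches from the median; the margin tells how well the one level can stand in for the other in this class, not how accurate either is. Worked on this step, -12.9 kcal/mol less 2.3 kcal/mol makes -15.2 kcal/mol: the value at ωB97M-V/def2-TZVP, to the tenth; the rule aside, 2.3 kcal/mol separates the value at M06-2X/def2-TZVP from the value at ωB97M-V/def2-TZVP.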